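I start with the ring of five reacting atoms at the saddle point of `C/[N:9]=[N+:3](\C)[N-:5]C(=O)C(F)(F)F.CCOC(=O)[C:7]#[CH:1]>>CCOC(=O)[C:7]1=[CH:1][N:9](C)[N:3](C)[N:5]1C(=O)C(F)(F)F`. The five are N9, N3, N5, C7 and C1. I read the left side. N9 carries a methyl group and is drawn double-bonded to N3. N3 carries the second methyl group and the formal positive charge. N5 carries the formal negative charge and the trifluoroacetyl group. In the other molecule, C7 holds the ethyl ester group and C1 holds a hydrogen. C1-C7 is drawn triple. Now the right side. N9-C1 forms. N5-C7 forms. N9-N3 drops to a single bond. C1-C7 is drawn double in the product. As drawn, from left to right, this step is a 1,3-dipolar cycloaddition of an azimine to an alkyne.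

The saddle point and the minima on both sides were optimised at B3LYP-D3(BJ)/def2-SVP. Every other level I use is a single point on those geometries. Three things are open. How high is the barrier at the geometry's own level? What does each other level give for this one saddle point? How far does each stand from the geometry's own level?

Before any number: energies are given in electronic energy at B3LYP-D3(BJ)/def2-SVP in the gas phase, unless something else is named, and a barrier is counted from the separated molecules.

I begin with the geometry's own level, where the calculation finds a barrier of 2.8 kcal/mol in electronic energy above the separated molecules at B3LYP-D3(BJ)/def2-SVP in the gas phase. My next entry is a barrier of 12.1 kcal/mol in electronic energy above the separated molecules at B3LYP/6-31G(d)//B3LYP-D3(BJ)/def2-SVP in the gas phase. Then I write down a barrier of 9.1 kcal/mol in electronic energy above the separated molecules at B3LYP-D3(BJ)/def2-TZVP//B3LYP-D3(BJ)/def2-SVP in the gas phase. Two further levels come now. One brings a barrier of 9.5 kcal/mol in electronic energy above the separated molecules at ωB97M-V/def2-TZVP//B3LYP-D3(BJ)/def2-SVP in the gas phase. The other brings a barrier of 10.0 kcal/mol in electronic energy above the separated molecules at ωB97X-D/6-311+G(d,p)//B3LYP-D3(BJ)/def2-SVP in the gas phase. The remaining level gets two numbers, one from each starting point. It brings a barrier of 1.9 kcal/mol in electronic energy above the separated molecules at PBE0-D3(BJ)/def2-SVP//B3LYP-D3(BJ)/def2-SVP in the gas phase and a barrier of 11.7 kcal/mol in electronic energy above the complex of the two partners at PBE0-D3(BJ)/def2-SVP//B3LYP-D3(BJ)/def2-SVP in the gas phase. The depth of the complex is no sharp number here: in a double-zeta basis close partners borrow each other's basis functions, and that lowers both the complex and the transition state by a few kcal/mol against the separated molecules.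

Now the whole step, from the two starting molecules to the product. I take the levels in the same order. The calculation has a reaction energy of -70.5 kcal/mol in electronic energy between the separate, relaxed molecules of the two sides at B3LYP-D3(BJ)/def2-SVP in the gas phase. I note a reaction energy of -59.9 kcal/mol in electronic energy between the separate, relaxed molecules of the two sides at B3LYP/6-31G(d)//B3LYP-D3(BJ)/def2-SVP in the gas phase. Then comes a reaction energy of -58.3 kcal/mol in electronic energy between the separate, relaxed molecules of the two sides at B3LYP-D3(BJ)/def2-TZVP//B3LYP-D3(BJ)/def2-SVP in the gas phase. I write down a reaction energy of -66.6 kcal/mol in electronic energy between the separate, relaxed molecules of the two sides at ωB97M-V/def2-TZVP//B3LYP-D3(BJ)/def2-SVP in the gas phase. Next stands a reaction energy of -67.0 kcal/mol in electronic energy between the separate, relaxed molecules of the two sides at ωB97X-D/6-311+G(d,p)//B3LYP-D3(BJ)/def2-SVP in the gas phase. The list closes with a reaction energy of -78.8 kcal/mol in electronic energy between the separate, relaxed molecules of the two sides at PBE0-D3(BJ)/def2-SVP//B3LYP-D3(BJ)/def2-SVP in the gas phase.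

Back to the saddle point. The third question is still open. I measure each level against the geometry's own, one at a time. Set against B3LYP-D3(BJ)/def2-SVP, B3LYP/6-31G(d)//B3LYP-D3(BJ)/def2-SVP raises the barrier, counted from the separated molecules, by 9.2 kcal/mol, both in electronic energy in the gas phase. I go on to the next entry. Set against B3LYP-D3(BJ)/def2-SVP, B3LYP-D3(BJ)/def2-TZVP//B3LYP-D3(BJ)/def2-SVP raises the barrier, counted from the separated molecules, by 6.3 kcal/mol, both in electronic energy in the gas phase. Now the pair from before. Set against B3LYP-D3(BJ)/def2-SVP, ωB97M-V/def2-TZVP//B3LYP-D3(BJ)/def2-SVP raises the barrier, counted from the separated molecules, by 6.7 kcal/mol, both in electronic energy in the gas phase. Set against B3LYP-D3(BJ)/def2-SVP, ωB97X-D/6-311+G(d,p)//B3LYP-D3(BJ)/def2-SVP raises the barrier, counted from the separated molecules, by 7.2 kcal/mol, both in electronic energy in the gas phase. One level remains. Set against B3LYP-D3(BJ)/def2-SVP, PBE0-D3(BJ)/def2-SVP//B3LYP-D3(BJ)/def2-SVP moves the barrier, counted from the separated molecules, by 0.9 kcal/mol, which counts as about the same, both in electronic energy in the gas phase.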